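For this step, `C[C:9](C)=[N+:4]=[N-:5].C[C:8]#[C:3]C(F)(F)F>>C[C:9]1(C)[N:4]=[N:5][C:8](C)=[C:3]1C(F)(F)F`, how high is the barrier and what does the transition state look like?

Begin with what the forecaster could see, and what not. It could see the two structures and which bonds change, and it could not see any number of the calculation. So let us first look at the drawing, as it did.

As drawn, from left to right, this step is a 1,3-dipolar cycloaddition of a diazo compound to an alkyne.

Partner A is `C[C:9](C)=[N+:4]=[N-:5]`, which bears N4, N5 and C9, and partner B is `C[C:8]#[C:3]C(F)(F)F`, which bears C3 and C8.

Read the atoms off the drawing. C9 carries two methyl groups and is joined to N4, and N5 stands at the end of the chain. On the other molecule, C3 carries the trifluoromethyl group and C8 carries a methyl group. Two bonds form, C9-C3 and N5-C8, and the atoms C9, N4, N5, C8 and C3 close a five-membered ring in the product. C9-N4 drops to a single bond, and C3-C8 goes from the triple bond of the alkyne to the double bond of the ring.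

Now follow the forecaster's line of thought. The forecaster reasoned that C9 was the electron-rich, nucleophilic end of the dipole. It expected C9-C3 to be the shorter of the two forming bonds at the transition state. It reasoned that the trifluoromethyl group on C3 would lower the acceptor orbital of the alkyne and help at the carbon end. The forecaster argued that this group also stood where the two methyl groups of C9 must approach, and that this would stretch C9-C3 somewhat and add to the barrier. The methyl group on C8 was thought to deactivate that carbon slightly, which would keep N5-C8 long. The forecaster judged that the ring would be highly stabilised relative to the separated molecules, and it concluded that the step would be strongly exothermic. It expected an early transition state that still looked like the reactants, with both forming bonds much longer than their final values. The forecaster guessed a barrier and a length for each forming bond from these arguments.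

Now we can go to the calculation and take one item at a time, starting with the path itself. Along the path the bonds change in one stage, and the saddle point has a single imaginary frequency of 351i cm-1. Look at the motion in that mode. Of the stretching of the two forming bonds in the imaginary mode, C9-C3 makes up 52%, and of the stretching of the two forming bonds in the imaginary mode, N5-C8 makes up 48%.

Next come the distances, one contact at a time. For the carbon-carbon contact the optimised structures have C9-C3 measuring 1.51 Å at the product end of the path and C9-C3 measuring 2.35 Å at the transition state. The forecast of 2.25 Å for C9-C3 was 0.10 Å too short, which counts as a hit.

The nitrogen-carbon contact comes next, with N5-C8 measuring 1.44 Å at the product end of the path and N5-C8 measuring 2.31 Å at the transition state. The forecast of 2.55 Å for N5-C8 was 0.24 Å too long.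

Distances alone tell part of the story, and the electrons tell the rest. Charges are IAO charges and bond orders are Wiberg bond orders in the IAO basis, at B3LYP-D3(BJ)/def2-SVP. The two new contacts carry a C9-C3 bond order of 0.24 at the transition state and an N5-C8 bond order of 0.24. Put as progress, C9-C3 has made 25% of its change in bond order, and N5-C8 has made 22% of its change in bond order. The two forming bonds have made 24% of their change in bond order on average, and the pair shows a synchronicity of 0.95 at the transition state. As for the place of the saddle point on the path, the blind forecast that the transition state would be early holds: the transition state is early.

Now look inside the partners. There the calculation has a C9-N4 bond order of 1.31 at the transition state, a C3-C8 bond order of 2.48 and an N4-N5 bond order of 2.28. Charge passes between the two molecules as well: partner A has given up 0.16 e of charge at the transition state, and partner B has taken up 0.16 e of charge at the transition state. The frontier orbitals of the separate molecules sit like this: the gap from the HOMO of partner B to the LUMO of partner A at B3LYP-D3(BJ)/def2-SVP, 7.2 eV, is larger than the gap from the HOMO of partner A to the LUMO of partner B at B3LYP-D3(BJ)/def2-SVP, 5.5 eV.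

That leaves the energy, and here a convention is needed. Unless something else is named, barriers are counted from the separated molecules and given in electronic energy, in the gas phase, at ωB97M-V/def2-TZVP//B3LYP-D3(BJ)/def2-SVP. Each partner has to be bent out of its relaxed shape to reach the saddle point, and that has a price: the electronic distortion energy of partner B at B3LYP-D3(BJ)/def2-SVP in the gas phase, 11.6 kcal/mol, is smaller than that of partner A, 13.1 kcal/mol. Against this price stands an electronic interaction energy of -20.3 kcal/mol between the two distorted partners at the transition state at B3LYP-D3(BJ)/def2-SVP in the gas phase.

You may also ask what a surrounding medium does to the climb. At B3LYP-D3(BJ)/def2-SVP, in electronic energy, the SMD (solvation model based on density) continuum model of acetonitrile in place of the gas phase raises the barrier, counted from the separated molecules, by 1.6 kcal/mol. With toluene in the same kind of model, at B3LYP-D3(BJ)/def2-SVP, in electronic energy, the SMD (solvation model based on density) continuum model of toluene in place of the gas phase raises the barrier, counted from the separated molecules, by 1.2 kcal/mol.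

The step as a whole comes with a -63.4 kcal/mol reaction energy in electronic energy between the separate, relaxed molecules of the two sides at ωB97M-V/def2-TZVP//B3LYP-D3(BJ)/def2-SVP in the gas phase.

Last comes the height you asked about, level by level. The barrier in electronic energy above the separated molecules in the gas phase, always with the saddle point and the minima on both sides as optimised at B3LYP-D3(BJ)/def2-SVP, comes to 4.5 kcal/mol at B3LYP-D3(BJ)/def2-SVP, 3.4 kcal/mol at B3LYP-D3(BJ)/6-31G(d), 6.9 kcal/mol at M06-2X/6-311+G(d,p), 7.4 kcal/mol at PBE0-D3(BJ)/def2-TZVP and 8.2 kcal/mol at ωB97M-V/def2-TZVP. The blind forecast of 16.0 kcal/mol for the barrier in electronic energy above the separated molecules at ωB97M-V/def2-TZVP//B3LYP-D3(BJ)/def2-SVP in the gas phase was 7.8 kcal/mol too high.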